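Start with what sits on the reacting atoms in this step, drawn here with its labels: `[H]/N=[C:5](/[N:6]=[N:3]\[H])[C:2](C)=N>>[H]/N=[C-:5]/[N+:6](=[N:3]\[H])[C:2](C)=N`. The bonds that change in this step: a carbon-nitrogen bond forms and a carbon-carbon bond breaks; the members of its class, steps that start from one molecule, drawn from two public data sets and recomputed here, share this pattern. For the class it counts which bonds change and which of them share an atom, nothing else in the molecule; no member has more than 10 non-hydrogen atoms.

What do you see in the reactant? You see an open chain with no ring and no formal charge. C5 and C2 are neighbours, joined by a single bond. C5 also carries an imine group, a double bond to a nitrogen with one hydrogen on it, and its third neighbour is N6. C2 carries a second imine group and a methyl group. N6 bears no hydrogen; it has a double bond to N3, and N3 bears one hydrogen. Which carbon changes its partner? It is C2: C5-C2 breaks and C2-N6 forms, and the new bond ends on the nitrogen next to C5. What is new in the product? C2 now stands on N6, which has three neighbours, C2, C5 and N3, and a formal positive charge. C5 has two neighbours, N6 and its imine nitrogen, and a formal negative charge.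

Barriers from the minimum at the reactant end of the path, in electronic energy, in the gas phase, on geometries optimised at B3LYP-D3(BJ)/def2-SVP. From B3LYP/def2-SVP to B3LYP-D3(BJ)/def2-SVP this step's barrier goes from 66.9 kcal/mol to 67.2 kcal/mol: by +0.3 kcal/mol. In its class, 297 steps computed alike, the same change comes to -0.3 kcal/mol in the median and to between -1.0 kcal/mol and +0.4 kcal/mol in eight of ten: this step lies inside that span. The class's median move, -0.3 kcal/mol, is small: what counts on a next step of this class computed alike is the allowance: the barrier at B3LYP/def2-SVP with the median added came within 0.7 kcal/mol of the barrier at B3LYP-D3(BJ)/def2-SVP in eight of ten or more of these steps. This step's own barriers, 66.9 kcal/mol at B3LYP/def2-SVP and 67.2 kcal/mol at B3LYP-D3(BJ)/def2-SVP, differ by 0.3 kcal/mol; once the median is added the distance is 0.6 kcal/mol (the sum: 66.6 kcal/mol): within the allowance; on this step the median added makes the miss larger, not smaller. This step is one of the 297 steps counted.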